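`O=[N+]([O-])c1ccc([C:2]#[N+:5][CH2-:4])cc1.c1csc([C:6]#[CH:7])c1`

The group on C6 is the one place where the members of this series differ, and four groups are tried there: 2-thienyl, ethyl, methoxymethyl and cyclopropyl. C6 is the substituted carbon of a terminal alkyne, and the four alkynes, named in that order, are `C#Cc1cccs1`, `C#CCC`, `C#CCOC` and `C#CC1CC1`. Each meets the same partner, `O=[N+]([O-])c1ccc([C:2]#[N+:5][CH2-:4])cc1`, in which a benzene ring with a nitro group para to C2 carries the chain of C2, N5 and C4, with a formal positive charge on N5 and a formal negative charge on the methylene end C4.

The step as drawn for the 2-thienyl member is `O=[N+]([O-])c1ccc([C:2]#[N+:5][CH2-:4])cc1.c1csc([C:6]#[CH:7])c1>>O=[N+]([O-])c1ccc([C:2]2=[N:5][CH2:4][CH:7]=[C:6]2c2cccs2)cc1`. The other three are drawn the same way, with the group on C6 exchanged. Two bonds form, C2-C6 and C4-C7. The two ends of the chain thus add across the alkyne, and the product as drawn holds a five-membered ring of C2, N5, C4, C7 and C6. C6-C7, a triple bond in the alkyne, stands as a double bond in the product, as does C2-N5, a triple bond in the partner, and C7 still bears its hydrogen. At the transition state of the 2-thienyl and methoxymethyl members, the reacting atoms form a ring of five atoms.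

The varied group stands directly on a reacting atom, at one end of the new bond C2-C6, and the benzene ring stands on C2, at the other end of that bond. What differs can be read at the atom attached to C6. In the ethyl and methoxymethyl members that atom is a methylene carbon, and the two part at the next atom out: a methyl carbon in the ethyl group, an oxygen bearing a methyl in the methoxymethyl group. In the cyclopropyl member the attached atom is a carbon of a three-membered ring, bearing one hydrogen. In the 2-thienyl member it is a carbon of a five-membered ring, bonded to the ring sulfur. As drawn, then, the members divide into two open chains and two rings; in another division, the methoxymethyl and 2-thienyl groups each hold a heteroatom, oxygen in one and sulfur in the other.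

Three questions stand open. How high is the barrier for each group? Which other quantity changes from member to member along with it? And how far has each new bond come at the transition state?

The setting, unless another is named: electronic energy, ωB97M-V/def2-TZVP//B3LYP-D3(BJ)/def2-SVP, the gas phase, with a barrier measured from the separated molecules. How high, then, are the barriers? The lowest barrier in electronic energy above the separated molecules at ωB97M-V/def2-TZVP//B3LYP-D3(BJ)/def2-SVP in the gas phase in the series is 4.9 kcal/mol, for the methoxymethyl member. The calculation arrives at a barrier for the cyclopropyl member of 8.1 kcal/mol in electronic energy above the separated molecules at ωB97M-V/def2-TZVP//B3LYP-D3(BJ)/def2-SVP in the gas phase. For the remaining pair, the barrier in electronic energy above the separated molecules at ωB97M-V/def2-TZVP//B3LYP-D3(BJ)/def2-SVP in the gas phase for the 2-thienyl member, 9.4 kcal/mol, and that for the ethyl member, 8.5 kcal/mol, are about the same. The four values cover a range of 4.5 kcal/mol between the lowest and the highest value of the barrier in electronic energy above the separated molecules at ωB97M-V/def2-TZVP//B3LYP-D3(BJ)/def2-SVP in the gas phase in the series.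

Does the reaction energy go along with the barrier? In rising order of the reaction energy in electronic energy between the separate, relaxed molecules of the two sides at ωB97M-V/def2-TZVP//B3LYP-D3(BJ)/def2-SVP in the gas phase: the methoxymethyl member, -98.7 kcal/mol; the 2-thienyl member, -96.9 kcal/mol, and the cyclopropyl member, -96.7 kcal/mol, about the same; the ethyl member, -95.4 kcal/mol.

The reaction energy describes the two ends of the path, and the next questions concern the saddle point between them. Bond orders are Wiberg bond orders in the IAO basis, at B3LYP-D3(BJ)/def2-SVP. Where on the path does that saddle point stand? The transition state is early in all four members. On average the two forming bonds stand at 19% of their change in bond order at the transition state of the methoxymethyl member, and on average the two forming bonds stand at 18% of their change in bond order at the transition state of the 2-thienyl member.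

The new bond that reaches the varied carbon directly is C2-C6. How long is it at the transition state in each member? In rising order of the length of C2-C6 at the transition state: the ethyl member, 2.42 Å, and the cyclopropyl member, 2.43 Å, about the same; the methoxymethyl member, 2.51 Å; the 2-thienyl member, 2.79 Å. Does this distance go along with the barrier? Among the four members, in two of the four pairs that differ in both, the lower barrier in electronic energy above the separated molecules at ωB97M-V/def2-TZVP//B3LYP-D3(BJ)/def2-SVP in the gas phase goes with the shorter C2-C6 distance at the transition state, in the other two with the longer: the two do not go one way together. Bond order gives a second view of the same new bond. In rising order of the share of its change in bond order that C2-C6 has made at the transition state: the 2-thienyl member, 8%; the cyclopropyl member, 17%, and the methoxymethyl member, 17%, and the ethyl member, 18%, about the same.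

C4-C7 joins the methylene end to the alkyne carbon that bears hydrogen. In rising order of the share of its change in bond order that C4-C7 has made at the transition state: the methoxymethyl member, 20%, and the cyclopropyl member, 21%, and the ethyl member, 21%, about the same; the 2-thienyl member, 27%. How evenly do the two new bonds share the change? In rising order of the synchronicity at the transition state: the 2-thienyl member, 0.47; the cyclopropyl member, 0.90, and the ethyl member, 0.91, and the methoxymethyl member, 0.91, about the same.

Which of the two has come further in each member? C4-C7 and C2-C6 are about equally far along at the transition state of the methoxymethyl member, and at the transition state of the cyclopropyl member, C4-C7 and C2-C6 are about equally far along. At the transition state of the ethyl member, C4-C7 and C2-C6 are about equally far along. The remaining case has the sulfur-bearing ring on C6: C4-C7 is further along than C2-C6 at the transition state of the 2-thienyl member.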